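The forecaster saw the structures, the bonds that change, the level, the medium and the question asked, and it saw no number of the calculation. The step as drawn is `[CH2:8]=[N+:4]=[N-:2].COC(=O)C[C:5]#[CH:6]>>COC(=O)C[C:5]1=[CH:6][N:2]=[N:4][CH2:8]1`. As drawn, from left to right, this step is a 1,3-dipolar cycloaddition of a diazo compound to an alkyne. Partner A is `[CH2:8]=[N+:4]=[N-:2]`, which bears N2, N4 and C8, and partner B is `[CH:6]#[C:5]CC(=O)OC`, which bears C5 and C6.

In partner A, C8 is a methylene end bonded to N4, and N4 is bonded to the terminal N2. As drawn, N4 carries the formal positive charge and N2 the formal negative one. In partner B, C5 and C6 are joined by the triple bond. C6 is the terminal carbon and bears one hydrogen, while C5 carries a methylene group that leads on to the methyl ester. Two bonds form, C8-C5 and N2-C6, and the atoms C5, C6, N2, N4 and C8 close into a five-membered ring. As drawn, C5-C6 is a double bond in the product and C8-N4 is a single bond, and the ester group stays outside the ring on its methylene. The drawing leaves three things open. How high is the barrier, how long are the forming bonds at the transition state, and how far along the path does that point lie?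

The forecaster reasoned that C8 would act as the nucleophilic end of the diazo unit and N2 as the electrophilic end. It judged that the ester group would pull only mildly on the triple bond through the saturated carbon between them. The forecaster thought that the alkyne would be slightly electron-poor and only weakly polarized. It reasoned that the orientation drawn would bring C8 against the substituted end of the alkyne. That orientation was expected to suit the small polarization poorly and to cost somewhat more than the alternative. The forecaster concluded that a figure for the barrier could be given from the weakly bound complex of the two partners. For the lengths, the forecaster argued that the carbon-carbon bond would be the stronger of the two new bonds. It reasoned that the nucleophilic C8 would drive C8-C5 and that N2-C6 would trail it at the saddle point. Both distances were expected to stay longer than the final single bonds, and the triple bond was expected to be only partly perturbed. The forecaster inferred from this that the transition state would lie on the early side of the path.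

In the calculation, the saddle point carries a single imaginary frequency of 481i cm-1. The optimised structure has C8-C5 at 2.23 Å at the transition state. The forecast of 2.22 Å for C8-C5 turned out 0.01 Å too short, which counts as a hit. For comparison, the ring holds C8-C5 at 1.49 Å at the product end of the path. At the nitrogen end of the forming ring, the saddle point has N2-C6 at 2.35 Å at the transition state, and the forecast of 2.40 Å for N2-C6 turned out 0.05 Å too long, which counts as a hit. The ring of the product holds N2-C6 at 1.42 Å at the product end of the path.

How far the bonding has changed at the saddle point is a matter for bond orders. Here by bond order is meant the Wiberg bond order in the IAO basis, by charge the IAO charge, at B3LYP-D3(BJ)/def2-SVP. The two forming bonds show a C8-C5 bond order of 0.31 at the transition state and an N2-C6 bond order of 0.26. Among the bonds already present in the partners, the same structure has a C8-N4 bond order of 1.33, a C5-C6 bond order of 2.58 and an N4-N2 bond order of 2.30. Against the full change along the path, C8-C5 stands at 30% of its change in bond order, and N2-C6 stands at 23% of its change in bond order. On average the two forming bonds stand at 26% of their change in bond order. On the position of the saddle point, the blind forecast that the transition state would be early holds: the saddle point is early. Along the path the bonds change in one stage.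

Charge also passes between the molecules: partner A has given up 0.10 e of charge at the transition state, and partner B has taken up 0.10 e of charge at the transition state. The frontier orbitals of the two molecules give the HOMO of partner A at -6.1 eV at B3LYP-D3(BJ)/def2-SVP and the LUMO of partner A at -1.4 eV at B3LYP-D3(BJ)/def2-SVP for partner A. Partner B has the HOMO of partner B at -7.5 eV at B3LYP-D3(BJ)/def2-SVP and the LUMO of partner B at 0.1 eV at B3LYP-D3(BJ)/def2-SVP. The gap from the HOMO of partner A to the LUMO of partner B at B3LYP-D3(BJ)/def2-SVP, 6.2 eV, and the gap from the HOMO of partner B to the LUMO of partner A at B3LYP-D3(BJ)/def2-SVP, 6.1 eV, are about the same.

What remains is the energy of the step. The level is B3LYP-D3(BJ)/def2-TZVP//B3LYP-D3(BJ)/def2-SVP in the gas phase, the energies are given in electronic energy and a barrier is counted from the complex of the two partners, unless something else is named. For the ring closure as a whole, the calculation gives a reaction energy of -47.1 kcal/mol at B3LYP-D3(BJ)/def2-TZVP//B3LYP-D3(BJ)/def2-SVP in the gas phase, in electronic energy, between the minima at the two ends of the path. Bending each molecule into its shape at the saddle point has a price: the electronic distortion energy of partner A at B3LYP-D3(BJ)/def2-SVP in the gas phase, 16.0 kcal/mol, is larger than that of partner B, 11.1 kcal/mol. Set against this price stands an electronic interaction energy of -15.1 kcal/mol between the two distorted partners at the transition state at B3LYP-D3(BJ)/def2-SVP in the gas phase. From the separated molecules, the path has a 12.1 kcal/mol barrier at B3LYP-D3(BJ)/def2-SVP in the gas phase, in electronic energy, above the separated molecules. The step itself carries a 19.4 kcal/mol barrier at B3LYP-D3(BJ)/def2-TZVP//B3LYP-D3(BJ)/def2-SVP in the gas phase, in electronic energy, above the complex of the two partners. The blind forecast of 19.0 kcal/mol for the barrier in electronic energy above the complex of the two partners at B3LYP-D3(BJ)/def2-TZVP//B3LYP-D3(BJ)/def2-SVP in the gas phase turned out 0.4 kcal/mol too low, which counts as a hit. On the same geometries the more reliable ωB97M-V/def2-TZVP gives this step a barrier of 20.4 kcal/mol above the complex of the two partners and a reaction energy of -54.1 kcal/mol.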